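The alkyne `C[C:7]#[C:5]c1ccco1` carries a methyl group on C7 and a furan ring on C5; neither alkyne carbon bears a hydrogen. Its partner, `[CH2:3]=[N+:9]=[N-:8]`, has two hydrogens on the methylene end C3, which is bonded to the central nitrogen N9, and the terminal nitrogen is N8. The reaction as drawn is `[CH2:3]=[N+:9]=[N-:8].C[C:7]#[C:5]c1ccco1>>C[C:7]1=[C:5](c2ccco2)[CH2:3][N:9]=[N:8]1`. The step drawn here, read from left to right, is a 1,3-dipolar cycloaddition of a diazo compound to an alkyne. The methylene carbon C3 bonds to C5, the carbon with the furan ring, and the terminal nitrogen N8 bonds to C7, the carbon with the methyl group. Two bonds form, C3-C5 and N8-C7. C3-N9 drops to a single bond, and C5-C7, a triple bond in the alkyne, is a double bond in the product. The furan ring stays as drawn and now hangs on a new ring of five atoms, which also holds N9.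

At the saddle point the reacting atoms form a ring of five atoms. That saddle point and the minima on both sides were optimised at B3LYP-D3(BJ)/def2-SVP in the gas phase; each other level here is a single point on those structures. How high is the barrier on the way to the two new bonds, and how far does that number differ from level to level?

What follows is electronic energy at B3LYP-D3(BJ)/def2-SVP in the gas phase, with each barrier counted from the separated molecules, wherever nothing else is named. The calculation places the saddle point at a 12.6 kcal/mol barrier in electronic energy above the separated molecules at B3LYP-D3(BJ)/def2-SVP in the gas phase. Next comes the single point with the same basis set and another functional, which gives a 15.7 kcal/mol barrier in electronic energy above the separated molecules at ωB97X-D/def2-SVP//B3LYP-D3(BJ)/def2-SVP in the gas phase. The single point that differs in both functional and basis set gives a 16.0 kcal/mol barrier in electronic energy above the separated molecules at ωB97M-V/def2-TZVP//B3LYP-D3(BJ)/def2-SVP in the gas phase.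

Now the reaction energies. For the closed ring `CC1=C(c2ccco2)CN=N1` the calculation arrives at a -56.8 kcal/mol reaction energy in electronic energy between the separate, relaxed molecules of the two sides at B3LYP-D3(BJ)/def2-SVP in the gas phase. The single point with the same basis set yields a -62.2 kcal/mol reaction energy in electronic energy between the separate, relaxed molecules of the two sides at ωB97X-D/def2-SVP//B3LYP-D3(BJ)/def2-SVP in the gas phase. The single point with the other basis set yields a -58.6 kcal/mol reaction energy in electronic energy between the separate, relaxed molecules of the two sides at ωB97M-V/def2-TZVP//B3LYP-D3(BJ)/def2-SVP in the gas phase.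

How large is the shift in the barrier from the geometry's own level to each single point? In electronic energy in the gas phase, the change from B3LYP-D3(BJ)/def2-SVP to ωB97X-D/def2-SVP//B3LYP-D3(BJ)/def2-SVP raises the barrier, counted from the separated molecules, by 3.1 kcal/mol. In electronic energy in the gas phase, the change from B3LYP-D3(BJ)/def2-SVP to ωB97M-V/def2-TZVP//B3LYP-D3(BJ)/def2-SVP raises the barrier, counted from the separated molecules, by 3.4 kcal/mol.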